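The bonds to be made and broken stand in the reaction as drawn: `C[S@@:9](=[N:3]C(=O)CC#N)[C:7](C)(C)[CH3:6]>>C[S:9][NH:3]C(=O)CC#N.C[C:7](C)=[CH2:6]`. As drawn, from left to right, this step is a syn elimination of a sulfilimine over five centres, the nitrogen taking the beta hydrogen, giving an alkene and a sulfenamide. H6-N3 forms, H6-C6 and C7-S9 break, and C6-C7 rises to a double bond. H6 passes from C6 to N3. The reactant is a sulfilimine whose sulfur, S9, is drawn as a stereocentre with three partners: a methyl group, C7 of a tert-butyl group, and N3, to which it is joined by a double bond. C7 carries two methyl groups besides C6 and S9, and C6 is the methyl carbon that holds H6. In the reactant, N3 bears a cyanoacetyl group and has no hydrogen; that group runs from the carbonyl carbon through a methylene carbon to the cyano group. In the sulfenamide, N3 carries the former H6, the cyanoacetyl group and S9, and the sulfur-nitrogen link is drawn single. S9 has the methyl group and N3 as its partners there. The alkene has a methylene end at C6 and two methyl groups on C7. Nothing was optimised in a solvent model: the gas-phase geometries are kept, and the energy in such a model is computed on them as they are; the zero of every barrier is the reactant at its lowest located minimum; barriers are told in electronic energy, at B3LYP-D3(BJ)/def2-SVP. For this step the calculation gives a barrier of 20.2 kcal/mol in the gas phase and of 22.7 kcal/mol in a conductor-like polarizable continuum model of acetonitrile: the change of medium shifts the barrier by +2.5 kcal/mol. In the class as counted, 75 steps, the shifts centre on a median of +3.2 kcal/mol, with eight of ten inside +1.2 kcal/mol to +4.6 kcal/mol; this step belongs to those counted and lies within that span. For a further step that belongs to this class, the barrier in the conductor-like model of acetonitrile is estimated as the one in the gas phase plus 3.2 kcal/mol, plus or minus 2.0 kcal/mol (so far does the span reach from its median); that margin is on the change of medium alone; more than half of the median shift is margin here (2.0 kcal/mol of 3.2 kcal/mol): the direction carries to a further step, the size much less so. For the step at hand, 20.2 kcal/mol plus 3.2 kcal/mol gives 23.4 kcal/mol, beside 22.7 kcal/mol computed in the conductor-like model of acetonitrile, so that 0.7 kcal/mol lies between the two, inside the margin; had nothing been added, 2.5 kcal/mol would lie between the two. On the same geometries the more reliable ωB97M-V/def2-TZVP gives this step a gas-phase barrier of 32.3 kcal/mol.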